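The question asks, for `C[Si](C)(C)c1ccc[n:4][c:5]1[N:6]=[N+:3]=[N-:1]>>C[Si](C)(C)c1ccc[n:4]2[c:5]1[n:6][n:3][n:1]2`, which bonds change and how high the barrier is.

The bond that has to be made is N4-N1, and no bond has to be broken outright: the reaction joins the two ends of a chain of atoms present in the reactant. The reactant is a pyridine, a six-membered ring with one nitrogen. That nitrogen is N4. Next to it stands C5, which carries the azide group through N6. N3 is the central azide nitrogen, with a formal plus charge, and N1 is the terminal one, with a formal minus charge. On the other side of C5, the neighbouring ring carbon carries the trimethylsilyl group, and no bond to silicon changes. Reading along the atoms gives N4, C5, N6, N3 and N1, each bonded to the next, so a bond between N4 and N1 closes a ring. N4 has two neighbours in the reactant, C5 and a ring carbon; in the product N1 is its third. C5-N6, drawn as a single bond in the reactant, gains double-bond character in the product. N3-N1 is drawn double in the azide group and stands inside the new ring in the product. The product is a fused bicycle: the six-membered ring shares an edge with a five-membered ring of four nitrogens and one carbon. The formal charges of the azide group are gone from the product as drawn, where no atom bears one. What remains to be answered is the height of the climb from the azide to this closure.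

Each number in a solvent rests on single points at the gas-phase geometries, in electronic energy at B3LYP-D3(BJ)/def2-SVP, and is set against the gas phase; the barrier is counted from the minimum at the reactant end of the path; up to 0.5 kcal/mol counts as about the same. For the closure of N4-N1 the calculation gives a barrier of 19.0 kcal/mol in the gas phase. With the conductor-like model, acetonitrile lowers the barrier by 0.7 kcal/mol; toluene lowers it by 0.3 kcal/mol: the second counts as about the same as in the gas phase. With SMD, acetonitrile lowers the barrier by 1.3 kcal/mol; toluene lowers it by 0.8 kcal/mol. The two continuum models part most for acetonitrile: SMD gives a barrier 0.6 kcal/mol lower than the conductor-like model. The charges are IAO charges. The labelled atoms are, as drawn, the ring nitrogen N4, the ring carbon C5 that carries the azide group, and the azide nitrogens N6, N3 and N1, counted outward from C5, and the bonds that change at them are N4-N1, which forms, and C5-N6 and N3-N1, which change in order. Signs aside, the labelled atoms bear 0.35 e less charge at the transition state than at the reactant end of the path. Of every 100 steps computed alike whose labelled atoms bear over 0.10 e less charge, signs aside, at the transition state, acetonitrile in the conductor-like model lowers the barrier in 31, leaves it about the same in 36 and raises it in 33: this step is one of the 31 with the lower barrier; in SMD acetonitrile lowers this step's barrier.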